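`[C@H]1(C(=O)Nc2cc(ccc2)[C:6](NNC(=O)[C@H]2[C@@H](C2)c2ccccc2)=[CH2:8])CCCC[C@H]1C(O)=O.[CH:1]1CCCCC1`

C8-C1 forms and C8-C6 turns into a single bond in the reaction as drawn, `[C@H]1(C(=O)Nc2cc(ccc2)[C:6](NNC(=O)[C@H]2[C@@H](C2)c2ccccc2)=[CH2:8])CCCC[C@H]1C(O)=O.[CH:1]1CCCCC1>>c1ccc(cc1)[C@@H]1C[C@H]1C(=O)NN[C:6]([CH2:8][CH:1]1CCCCC1)c1cccc(c1)NC(=O)[C@H]1CCCC[C@H]1C(O)=O`. No bond breaks. What surrounds the reacting atoms? C8 is a methylene carbon, bonded to C6 and two hydrogen atoms. C6 carries a benzene ring and a nitrogen atom, and that nitrogen is bonded to a second nitrogen of an acyl chain. The cyclopropane ring and the carboxylic acid group lie several bonds from C6. C1 is the radical carbon of the cyclohexyl radical, bonded to two ring carbons and one hydrogen. In the product, C1 and C8 are bonded, and the radical centre stands on C6, which keeps its benzene ring and its nitrogen. The change drawn is an addition of a carbon radical at the unsubstituted end of a vinyl arene.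

What separates C8 from C1 in the transition structure, and how far has C8-C6 stretched there? For comparison, the calculation gives C8-C6 at 1.33 Å at the path's start. Beside it stands C8-C1 measuring 2.35 Å in the transition structure, with a C8-C6 distance of 1.35 Å at the saddle. Next come C8-C1 measuring 1.54 Å at the path's product end and C8-C6 measuring 1.49 Å at the end of the path.

What do these structures cost in energy? For the numbers that answer this, barriers count from the partners' complex, as gas-phase electronic energy. Behind the geometries and energies stands a neural network potential named OrbMol v2. How high does the step climb? The calculation arrives at a barrier of 9.7 kcal/mol. And where does the step finish? The answer is a reaction energy that comes to -30.5 kcal/mol from one end of the path to the other. One arrangement and conformer of the partners was followed, and a lower one is not ruled out. The potential imitates ωB97M-V/def2-TZVPD.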